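How much of the new ring exists at the top of the climb that joins these two molecules? Start with the reaction as drawn: `CC(C)/[CH:6]=[S+:5]/[O-:8].C=CC[CH:2]=[CH2:4]>>C=CC[C@H:2]1[C@H:6](C(C)C)[S:5][O:8][CH2:4]1`. As drawn, from left to right, this step is a 1,3-dipolar cycloaddition of a sulfine (a thiocarbonyl oxide) to an alkene. This sulfine has two forms, and this step starts from the one with the larger group on carbon across from the oxygen; its barrier and reaction energy count from that form alone. Partner A is `CC(C)/[CH:6]=[S+:5]/[O-:8]`, which bears S5, C6 and O8, and partner B is `C=CC[CH:2]=[CH2:4]`, which bears C2 and C4.

Now read the structures atom by atom. In partner A, C6 carries an isopropyl group and a double bond to S5, and S5 bears O8. S5 has the formal positive charge and O8 the formal negative one. In partner B, C2 and C4 share the double bond that reacts: C4 is a methylene end, and C2 carries the allyl group. The other double bond of partner B comes through the step as drawn.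

Which bonds have to change? Two bonds form: C6-C2 and O8-C4. C6-S5 drops to a single bond. C2-C4 drops to a single bond as well. The product, `C=CC[C@@H]1COS[C@H]1C(C)C`, holds a ring of five atoms.

So what does the top of the climb look like? Charges are IAO charges and bond orders are Wiberg bond orders in the IAO basis, at B3LYP-D3(BJ)/def2-SVP. At the transition state the reacting atoms form a ring of five atoms, and its shape is exo. The optimised structure has lengths of 2.22 Å for C6-C2 and 2.14 Å for O8-C4 at the transition state. Compare the product end, with a C6-C2 distance of 1.55 Å at the product end of the path and an O8-C4 distance of 1.42 Å.

How much of each new bond is there? You can read that from the bond orders: the bond order of C6-C2 at the transition state, 0.38, and that of O8-C4, 0.34, are about the same. The two forming bonds have made 36% of their change in bond order on average at the transition state, with a synchronicity of 0.95 at the transition state. And the bonds already present in the partners? The calculation has a bond order of 1.31 for C6-S5 at the transition state, a bond order of 1.52 for C2-C4 and a bond order of 1.14 for S5-O8. This is an early transition state, and the path has a single stage.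

Which partner gives electrons? Here partner B has given up 0.07 e of charge at the transition state, and partner A has taken up 0.07 e of charge at the transition state. Turn to the orbitals: the gap from the HOMO of partner B to the LUMO of partner A at B3LYP-D3(BJ)/def2-SVP, 5.1 eV, is smaller than the gap from the HOMO of partner A to the LUMO of partner B at B3LYP-D3(BJ)/def2-SVP, 6.5 eV.

How high is the climb, then? Here the level is B3LYP-D3(BJ)/def2-TZVP//B3LYP-D3(BJ)/def2-SVP in the gas phase, energies are told in electronic energy and a barrier is measured from the separated molecules, save where something else is named. The calculation gives a barrier of 19.1 kcal/mol above the separated molecules, in electronic energy at B3LYP-D3(BJ)/def2-TZVP//B3LYP-D3(BJ)/def2-SVP in the gas phase.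

What does it cost to bend each partner into shape? On that question, the electronic distortion energy of partner A at B3LYP-D3(BJ)/def2-SVP in the gas phase, 14.5 kcal/mol, is larger than that of partner B, 7.6 kcal/mol. Against this cost stands an electronic interaction energy of -11.4 kcal/mol between the two distorted partners at the transition state at B3LYP-D3(BJ)/def2-SVP in the gas phase.

And where does the step end? It ends at a -26.8 kcal/mol reaction energy between the separate, relaxed molecules of the two sides, in electronic energy at B3LYP-D3(BJ)/def2-TZVP//B3LYP-D3(BJ)/def2-SVP in the gas phase.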